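Given `CC=[N+]=[N-]` and `C/C=C/[N+](=O)[O-]`, which of the four possible ring closures has the lowest barrier, and how do their transition states differ?

In the labelled diazo compound `C[CH:7]=[N+:8]=[N-:4]`, C7 carries a methyl group and one hydrogen, and it is joined to N8, which is joined to the terminal N4. In the labelled nitroalkene `C/[CH:2]=[CH:5]/[N+](=O)[O-]`, C2 carries a methyl group, C5 carries the nitro group, and a double bond joins the two carbons. Each path closes a ring of five atoms from C7, N8, N4, C2 and C5, and two bonds form on every path. Paths 1 and 2 form C7-C2 and N4-C5, as drawn for path 1: `C[CH:7]=[N+:8]=[N-:4].C/[CH:2]=[CH:5]/[N+](=O)[O-]>>C[C@@H:7]1[N:8]=[N:4][C@@H:5]([N+](=O)[O-])[C@@H:2]1C`. Paths 3 and 4 form C7-C5 and N4-C2, as drawn for path 4: `C[CH:7]=[N+:8]=[N-:4].C/[CH:2]=[CH:5]/[N+](=O)[O-]>>C[C@H:7]1[N:8]=[N:4][C@@H:2](C)[C@@H:5]1[N+](=O)[O-]`. C7-N8 drops to a single bond on all four paths, and C2-C5 drops to a single bond as well. On paths 1 and 2 the nitro-bearing C5 stands next to N4 in the ring, and C7 and C2 are neighbours. On paths 3 and 4 the nitro-bearing C5 stands between C7 and C2. Within each pair the new bonds are the same, and the paths differ in the stereochemistry of the product: path 1 gives `C[C@@H]1[C@H](C)N=N[C@H]1[N+](=O)[O-]`, path 2 gives `C[C@H]1[C@H]([N+](=O)[O-])N=N[C@@H]1C`, path 3 gives `C[C@H]1N=N[C@H](C)C1[N+](=O)[O-]` and path 4 gives `C[C@@H]1N=N[C@H](C)[C@H]1[N+](=O)[O-]`.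

From the structures one would expect polarity to decide which ends join. The forecaster reasoned that C7 would be the nucleophilic end of the diazo compound and that the nitro group would make C2 the electrophilic site of the alkene. The forecaster expected that paths 1 and 2 would lie below paths 3 and 4, where C7 would be forced onto the nitro-bearing C5. The forecaster thought that in path 1 the methyl groups on C7 and C2 would press on one another. It thought that in path 2 the C7 methyl would sit on the nitro side and that this path would lie lowest of all. The forecaster argued that path 3 would put the C7 methyl on the same face as the nitro group on C5 and that path 4 would keep them on opposite faces. It judged that this contact would cost more than any electronic gain and that path 4 would lie below path 3.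

Here the level is ωB97M-V/def2-TZVP//B3LYP-D3(BJ)/def2-SVP in the gas phase, energies are told in electronic energy and a barrier is measured from the separated molecules, save where something else is named. Turning to the four barriers, the blind forecast that the barriers would rise in the order path 2, path 1, path 4 and path 3 holds as far as the calculation tells them apart: in rising order of the barrier in electronic energy above the separated molecules at ωB97M-V/def2-TZVP//B3LYP-D3(BJ)/def2-SVP in the gas phase: path 2, 6.9 kcal/mol; path 3, 8.4 kcal/mol, and path 1, 8.5 kcal/mol, and path 4, 9.1 kcal/mol, about the same.

How far has each forming bond come at its transition state? The bond orders are of Wiberg's kind, in the IAO basis, at B3LYP-D3(BJ)/def2-SVP. Path 4 shows 2.26 Å for C7-C5 and 2.16 Å for N4-C2 at the transition state of path 4. The two forming bonds have made 33% of their change in bond order on average, and at the transition state of path 4, N4-C2 and C7-C5 are about equally far along. On path 3 the forming bonds stand at 2.30 Å for C7-C5 and 2.12 Å for N4-C2 at the transition state of path 3. The two forming bonds have made 34% of their change in bond order on average. Path 1 has 2.15 Å for C7-C2 and 2.45 Å for N4-C5 at the transition state of path 1. The two forming bonds have made 30% of their change in bond order on average, and at the transition state of path 1, N4-C5 is less advanced than C7-C2. Path 2 has 2.13 Å for C7-C2 and 2.45 Å for N4-C5 at the transition state of path 2. The two forming bonds have made 30% of their change in bond order on average, and at the transition state of path 2, C7-C2 is further along than N4-C5.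

Now the verdict: path 2 is favoured over path 3, of the paths computed, and the barrier in electronic energy above the separated molecules at ωB97M-V/def2-TZVP//B3LYP-D3(BJ)/def2-SVP in the gas phase of path 3 lies 1.5 kcal/mol above that of path 2. Beside path 1, the barrier in electronic energy above the separated molecules at ωB97M-V/def2-TZVP//B3LYP-D3(BJ)/def2-SVP in the gas phase of path 2 lies 1.6 kcal/mol below that of path 1. Beside path 4, the barrier in electronic energy above the separated molecules at ωB97M-V/def2-TZVP//B3LYP-D3(BJ)/def2-SVP in the gas phase of path 4 lies 2.2 kcal/mol above that of path 2. Across the four paths the calculation shows a range of 2.2 kcal/mol between the lowest and the highest value of the barrier in electronic energy above the separated molecules at ωB97M-V/def2-TZVP//B3LYP-D3(BJ)/def2-SVP in the gas phase in the series.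

What separates the transition states? One question is how evenly the two new bonds are made, and here the calculation has this order, in rising order of the synchronicity at the transition state: path 2, 0.67, and path 1, 0.68, about the same; path 3, 0.92, and path 4, 0.95, about the same. On the place of the saddle point along the path, the transition state is early in all four paths.

The two sides of each reaction can be compared as well, in rising order of the reaction energy in electronic energy between the separate, relaxed molecules of the two sides at ωB97M-V/def2-TZVP//B3LYP-D3(BJ)/def2-SVP in the gas phase: path 4, -41.6 kcal/mol, and path 3, -41.3 kcal/mol, about the same; path 2, -38.3 kcal/mol, and path 1, -37.5 kcal/mol, about the same.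

For the level that supplied the geometries, the calculation comes to a barrier on path 4 of 5.7 kcal/mol in electronic energy above the separated molecules at B3LYP-D3(BJ)/def2-SVP in the gas phase. Beside it stands a barrier on path 3 of 4.4 kcal/mol in electronic energy above the separated molecules at B3LYP-D3(BJ)/def2-SVP in the gas phase. Next comes a barrier on path 1 of 5.0 kcal/mol in electronic energy above the separated molecules at B3LYP-D3(BJ)/def2-SVP in the gas phase. Then comes a barrier on path 2 of 3.4 kcal/mol in electronic energy above the separated molecules at B3LYP-D3(BJ)/def2-SVP in the gas phase.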